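Bonds first, and I read them off this step: `[Ru:4]<-1(<-[CH2:5]=[CH:2]1CN(CC=C)c1cnn(C)c(=O)c1OCC)([Cl:6])(=[CH:1]c1ccc(F)cc1)([Cl:3])<-[C]1N(C=CN1c1c(cccc1C)C)c1c(cccc1C)C>>[Ru:4]1(<-[C]2N(C=CN2c2c(C)cccc2C)c2c(cccc2C)C)([Cl:6])([Cl:3])[C@H:1](c2ccc(F)cc2)[CH2:5][C@H:2]1CN(c1cnn(c(=O)c1OCC)C)CC=C`. As drawn, C1-C5 forms; the side-on hold of the alkene gives way to a bond from C2 to Ru4. What happens here is a cycloaddition of a bound alkene to a ruthenium-carbon double bond. At the start Ru4 carries a dixylyl imidazolylidene carbene and two chloride ligands. C1 carries a fluorophenyl ring. C2 carries a methylene arm to an amine nitrogen, and that nitrogen holds an allyl group and a pyridazinone ring. The drawing omits it, but at the end C5 is in contact with Ru4. This is one step of the cycle, from a complex taken as already formed. After the step, Ru4, C1, C5 and C2 make up one ring. OrbMol v2 (a neural network potential) yielded the structures and energies; OrbMol v2 aims to copy ωB97M-V/def2-TZVPD; a small network trained at this level on similar steps corrected geometries and energies alike. All three points were computed with paired spins, as a singlet.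

The forecaster had the structures, the type of step, the method and a remark on the start, but no number. The forecaster began from a neutral, electron-rich ruthenium centre, with the strongly donating carbene pushing density to the metal and the chlorides steadying the ring once they sat trans to each other. It judged that closure traded the metal-carbon double bond and the side-on alkene for metal-carbon single bonds and a new carbon-carbon bond, with the gain offset by ring strain, and it took such steps to be nearly thermoneutral with a small barrier. C5, the unsubstituted alkene terminus, looked free to reach the aryl-bearing C1 with little hindrance, which argued for a low climb. Against that it weighed the fluoroaryl group on C1 and the aminomethyl arm on C2, both pressing on the xylyl rings and chlorides, along with the conjugation lost between carbene and aryl group on closure. It assumed a well-relaxed start with some favourable dispersion contacts, and it placed the ring slightly above that start. With the step near thermoneutral, it pictured a fairly balanced to slightly late saddle.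

Now the calculation. Gas-phase electronic energy is meant, measured from the first minimum. I find a climb of 2.5 kcal/mol to the saddle point. The barrier is that of one initial conformer. Counted from the start, the final form is 2.8 kcal/mol lower. In reverse I read a barrier of 5.3 kcal/mol for the way back. One barrier of the step, forward or back, is near the method's error. Zero-point energy is left out of the electronic energies.

Next I track the ring atoms. At the saddle point C1-C5 is 2.06 Å, after the step 1.59 Å. Before the step C2-C5 is 1.36 Å, at the saddle point 1.42 Å, after the step 1.58 Å. Ru4-C2 is 2.10 Å in the transition state and 1.94 Å after the step. Ru4-C5 passes from 2.26 Å at the transition state to 2.20 Å after the step. Ru4-C1 stands at 1.87 Å at the saddle, against 1.84 Å before the step and 1.97 Å after the step. Then the angles at the metal. The angle C1-Ru4-C2 is 111° before the step, 97° in the transition state and 88° after the step. Before the step the angle Cl3-Ru4-Cl6 is 171°, at the transition state 172°, after the step 175°.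

Now I set the forecast beside these results. For the barrier the forecast was 8.0 kcal/mol, 5.5 kcal/mol too high. The forecast of 2.0 kcal/mol for the end minus the start proved 4.8 kcal/mol too high. The guess for C1-C5 at the transition state, 2.13 Å, came out 0.07 Å too long.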